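Notes to self on the hydrogen shift in `N=[C:3]=[CH:8][CH2:2]O`. One bond has to be made, C3-H2, and one has to go, C2-H2. That is the whole list of bonds made and broken as drawn. Around them the skeleton is redrawn. C2-C8 is single in the reactant and rises to a double bond. C8-C3 is double in the reactant and drops to a single bond. The product is `[H]/N=[CH:3]/[CH:8]=[CH:2]/O`.

Reading the connectivity: C2 carries the hydroxyl group and H2. C8 is the carbon between C2 and C3. C3 is the cumulated carbon, doubly bonded to nitrogen on one side and to C8 on the other. H2 travels from C2 to C3, and C8 bridges these two carbons. At the transition state the reacting atoms C2, C8, C3 and H2 form a ring of four atoms.

Questions to carry along the path. How high is the barrier? Where on the path does the transition state lie? Does the path have one stage or several? Where does each of the two bonds to H2 reach the midpoint of its change?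

Conventions, once: by bond order is meant the Wiberg bond order in the IAO basis. Also, energies are given in electronic energy at B3LYP-D3(BJ)/def2-SVP in the gas phase, unless something else is named, and a barrier is counted from the minimum at the reactant end of the path.

Start at the reactant end and look at H2 and its two carbon partners. In the calculation, 4% into the stretch of the path in which the bonds change, the electronic energy at B3LYP-D3(BJ)/def2-SVP in the gas phase stands at 25.1 kcal/mol above the minimum at the reactant end of the path; C3-H2 is 1.91 Å long (bond order 0.04), C2-H2 is 1.14 Å long (0.87).

Next thing to look for is the top of the profile. For its position, the transition state lies at 52% of the stretch of the path in which the bonds change. At that place, 52% into the stretch of the path in which the bonds change, the electronic energy at B3LYP-D3(BJ)/def2-SVP in the gas phase stands at 54.3 kcal/mol above the minimum at the reactant end of the path; C3-H2 is 1.43 Å long (bond order 0.45), C2-H2 is 1.53 Å long (0.40). On the character of the saddle point, judged by how far the bond changes have come, the transition state is central. On the number of stages, the path has a single stage.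

Now the height. The climb comes out as a 54.3 kcal/mol barrier in electronic energy above the minimum at the reactant end of the path at B3LYP-D3(BJ)/def2-SVP in the gas phase. A single-point energy on the same geometries gives a 59.5 kcal/mol barrier in electronic energy above the minimum at the reactant end of the path at ωB97M-V/def2-TZVP//B3LYP-D3(BJ)/def2-SVP in the gas phase.

Then the midpoints of the two bonds to H2, each stated for itself. For the new bond, C3-H2 reaches half of its change at 52% of the stretch of the path in which the bonds change. For the old one, C2-H2 reaches half of its change at 47% of that stretch.

What remains is the product end of the stretch. Look at H2 again, and at its distances to C3 and to C2. There, 93% into the stretch of the path in which the bonds change, the electronic energy at B3LYP-D3(BJ)/def2-SVP in the gas phase stands at 34.9 kcal/mol above the minimum at the reactant end of the path; C3-H2 is 1.14 Å long (bond order 0.85), C2-H2 is 1.90 Å long (0.06).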